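In `CC(=O)OC[C:2](=[C:7]=[O:10])[C:4](C)=[O:9]`, C2 carries an acetoxymethyl group and is doubly bonded to C7, the central carbon of the ketene unit, whose oxygen is O10; the third bond of C2 runs to C4, the carbonyl carbon of an acetyl group, with O9 as its oxygen and a methyl group as its other substituent. The partner `C1C[C:8](=[O:1])C1` is cyclobutanone, in which C8 is the carbonyl carbon, O1 is its oxygen, and two ring methylene groups flank C8. The product side is `CC(=O)OC[C:2]1=[C:4](C)[O:9][C:8]2(CCC2)[O:1][C:7]1=[O:10]`.

The step drawn here, read from left to right, is a [4+2] cycloaddition of an alpha-oxoketene with a carbonyl compound to a 1,3-dioxin-4-one.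

Two bonds are new on the product side: O9-C8 forms between the acetyl oxygen and the carbonyl carbon of the four-membered ring, and C7-O1 forms between the central ketene carbon and the oxygen of cyclobutanone. No pair of bonded atoms loses its connection; what is gone are double bonds as drawn. C2-C7 drops to a single bond, O9-C4 drops to a single bond, and C8-O1 drops to a single bond, whereas C4-C2 rises to a double bond. The new ring holds six atoms, in the sequence C2, C4, O9, C8, O1, C7. C4 bears the methyl group and a single bond to O9. C7 is the carbonyl carbon of a cyclic ester, with O10 as its carbonyl oxygen. C8 bears two singly bonded oxygens and is the one atom shared by the new ring and the four-membered ring.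

Each reaction energy is taken between the separate, relaxed molecules of the two sides; electronic energies in the gas phase are used throughout; both levels are run on one set of geometries, from B3LYP-D3(BJ)/def2-SVP. From B3LYP-D3(BJ)/def2-SVP to B3LYP-D3(BJ)/def2-TZVP this step's reaction energy goes from -30.7 kcal/mol to -22.2 kcal/mol: the reaction energy shifts by +8.5 kcal/mol. Over 473 counted steps of this class, the median shift is +7.6 kcal/mol, with eight of ten between +6.4 kcal/mol and +9.2 kcal/mol; this step is among those counted and lies inside that span. Given a further step of the class, the estimate of the reaction energy at B3LYP-D3(BJ)/def2-TZVP is the value at B3LYP-D3(BJ)/def2-SVP plus 7.6 kcal/mol; 1.6 kcal/mol is the margin, as far as that span reaches from the median; that margin is on the change of level alone. This step by the rule: -30.7 kcal/mol plus 7.6 kcal/mol comes to -23.1 kcal/mol; at B3LYP-D3(BJ)/def2-TZVP the calculation gives -22.2 kcal/mol, a gap of 0.9 kcal/mol, inside the margin. With the geometries unchanged, a better level, ωB97M-V/def2-TZVP, gives this step a reaction energy of -29.9 kcal/mol.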